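`C[C@@H]1[C@@H](C)[C@H:1]2[CH:9]=[CH:8][C@@H:7]1[C:4](=O)[O:3]2>>O=[C:4]=[O:3].C[C@@H]1[C@@H](C)[CH:1]=[CH:9][CH:8]=[CH:7]1`

`C[C@H]1[C@H](C(=O)N(C)C)[C@@H:7]2[C:4](=O)[O:3][C@H:1]1[CH:9]=[CH:8]2>>O=[C:4]=[O:3].C[C@H]1[C@H](C(=O)N(C)C)[CH:7]=[CH:8][CH:9]=[CH:1]1`

Taken from left to right as drawn, each of the two reactions is a retro-Diels-Alder loss of carbon dioxide from the bicyclic adduct of a 2-pyrone and an alkene.

A methyl group in the methyl member, drawn first, is a dimethylcarbamoyl group in the dimethylcarbamoyl member, drawn second, and that is the one change between the two structures. Each left-hand side is a single bicyclic molecule in which three bridges of two atoms each link two bridgehead carbons. The bridgeheads are C1 and C7. One bridge is the ester unit, with O3 bonded to C1, C4 bonded to C7, and a carbonyl oxygen on C4. A second bridge is the double bond C8-C9, with C8 bonded to C7 and C9 bonded to C1. The third bridge consists of two unlabelled ring carbons, one bonded to C7 and the other to C1. Each right-hand side holds two molecules: carbon dioxide, which contains C4 and O3, and a diene. The diene is a six-membered carbon ring with two double bonds. In both reactions the bonds C7-C4 and C1-O3 break. C7-C8, C9-C1 and O3-C4 each rise to a double bond, and C8-C9 drops to a single bond. On the left-hand side the changed group stands on the unlabelled ring carbon bonded to C7: next to an atom whose bonds change, and on none of them. On the right-hand side it stands on that same carbon, next to C7, in the diene ring and apart from the carbon dioxide.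

Either member's reaction energy is a difference between the separate, relaxed molecules of the two sides: right-hand side less left-hand side; the four reaction energies are electronic energies, computed for the gas phase; lower means further towards the negative; at 1.0 kcal/mol or less apart, two reaction energies are too close to call; the four numbers rest on the structures optimised at B3LYP-D3(BJ)/def2-SVP. At M06-2X/def2-TZVP the methyl member shows a reaction energy of -2.0 kcal/mol, the dimethylcarbamoyl member one of -4.2 kcal/mol; the difference comes to 2.2 kcal/mol, and the lower value belongs to the dimethylcarbamoyl member. At ωB97M-V/def2-TZVP, -0.6 kcal/mol is computed as the reaction energy of the methyl member, -2.2 kcal/mol as that of the dimethylcarbamoyl member; the dimethylcarbamoyl member's reaction energy is the lower of the two, by 1.6 kcal/mol. Subtracting the methyl member's reaction energy from the dimethylcarbamoyl member's gives the energy of a formal exchange: the dimethylcarbamoyl member's reaction forwards, the methyl member's backwards. Between M06-2X/def2-TZVP and ωB97M-V/def2-TZVP the shifts in reaction energy are +1.4 kcal/mol for the methyl member, +2.0 kcal/mol for the dimethylcarbamoyl member; the difference reads -2.2 kcal/mol at M06-2X/def2-TZVP and -1.6 kcal/mol at ωB97M-V/def2-TZVP and so changes by 0.6 kcal/mol. For this class the count runs over 115 pairs, which draw on 117 reactions: the median sizes are 1.5 kcal/mol for the shift of a reaction energy and 0.2 kcal/mol for the change of a difference; in eight pairs out of ten the change stays at 0.4 kcal/mol or less; a lower member can be named at M06-2X/def2-TZVP in 62 pairs: at ωB97M-V/def2-TZVP the same member is lower in 58, the other in none, and the call is too close in 4; this pair is one of the pairs counted for the class. Given a further pair from this class, the difference at ωB97M-V/def2-TZVP can be put equal to the one at M06-2X/def2-TZVP, a rule that is off by 0.4 kcal/mol or less eight times out of ten; of the 62 ranked pairs the ranking survives in 58; one reaction energy alone shifts by 1.5 kcal/mol in the median, at least double the 0.2 kcal/mol of a difference; whether either level is right in itself, these counts do not say. In this pair the difference changes by 0.6 kcal/mol, outside the rule's 0.4 kcal/mol; the ranking is the same both times: the dimethylcarbamoyl member lies lower at M06-2X/def2-TZVP and at ωB97M-V/def2-TZVP.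

How often such an estimate holds was counted on some computed cases of the class; for further cases it may hold less often.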